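What exactly is meant by the barrier of this azide and this alkyne?

Start with the drawing: `Clc1ccc([N:9]=[N+:6]=[N-:8])cc1.COC(=O)C[C:1]#[C:3]C>>COC(=O)C[c:1]1[n:8][n:6][n:9](-c2ccc(Cl)cc2)[c:3]1C`. N9 is the azide nitrogen that carries the chlorinated phenyl ring, N6 is the central nitrogen and N8 is the free end. On the triple bond, C3 carries a methyl group and C1 carries a methylene linked to the methyl ester. N9-C3 and N8-C1 are the two bonds that form, and they close a ring of five atoms with N6.

As drawn, from left to right, this step is a 1,3-dipolar cycloaddition of an azide to an alkyne.

From these structures the forecaster reasoned that the triple bond lacked any activating conjugated group at either end. It expected a mediocre orbital match with the azide and a barrier on the high side. For the overall energy, the forecaster reasoned that two pi bonds would give way to two new sigma bonds. It expected a strongly downhill reaction, with nothing on the product side to offset that gain.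

Now we need a convention. Unless something else is named, an energy here is an electronic energy at ωB97M-V/def2-TZVP on geometries from B3LYP-D3(BJ)/def2-SVP in the gas phase and a barrier is counted from the separated molecules.

Take the plain case first: the bare electronic energy shows a barrier that comes to 18.7 kcal/mol in electronic energy above the separated molecules at ωB97M-V/def2-TZVP//B3LYP-D3(BJ)/def2-SVP in the gas phase. The blind forecast of 28.0 kcal/mol for the barrier in electronic energy above the separated molecules at ωB97M-V/def2-TZVP//B3LYP-D3(BJ)/def2-SVP in the gas phase came out 9.3 kcal/mol too high.

The same saddle point can now be quoted in other kinds of energy. Next in line stands a barrier that comes to 19.4 kcal/mol in electronic energy with zero-point energy above the separated molecules at ωB97M-V/def2-TZVP//B3LYP-D3(BJ)/def2-SVP in the gas phase.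

The enthalpy of activation is the enthalpy difference between the transition state and the starting molecules, which puts zero-point energy, thermal energy and a pressure-volume term on top of the electronic energy.

Enthalpy shows a barrier that comes to 19.0 kcal/mol in enthalpy above the separated molecules at ωB97M-V/def2-TZVP//B3LYP-D3(BJ)/def2-SVP in the gas phase. Free energy is the next kind, with a barrier that comes to 33.0 kcal/mol in free energy (harmonic, 1 atm) above the separated molecules at ωB97M-V/def2-TZVP//B3LYP-D3(BJ)/def2-SVP in the gas phase. Treating the low modes differently gives a barrier that comes to 33.8 kcal/mol in free energy (low modes after Grimme, 1 atm) above the separated molecules at ωB97M-V/def2-TZVP//B3LYP-D3(BJ)/def2-SVP in the gas phase. A change of standard state gives a barrier that comes to 31.1 kcal/mol in free energy (harmonic, 1 M) above the separated molecules at ωB97M-V/def2-TZVP//B3LYP-D3(BJ)/def2-SVP in the gas phase. Both changes at once give a barrier that comes to 31.9 kcal/mol in free energy (low modes after Grimme, 1 M) above the separated molecules at ωB97M-V/def2-TZVP//B3LYP-D3(BJ)/def2-SVP in the gas phase.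

So far the count has begun at the separated molecules. The two partners also form a complex at the reactant end of the path, and that minimum is a starting point of its own. Counted from the complex of the two partners the barrier in electronic energy at B3LYP-D3(BJ)/def2-SVP in the gas phase is 7.1 kcal/mol higher than counted from the separated molecules. The depth of the complex is no sharp number here: in a double-zeta basis close partners borrow each other's basis functions, and that lowers both the complex and the transition state by a few kcal/mol against the separated molecules.

Now take that complex as the zero for each kind of energy in turn. Electronic energy then shows a barrier that comes to 24.1 kcal/mol in electronic energy above the complex of the two partners at ωB97M-V/def2-TZVP//B3LYP-D3(BJ)/def2-SVP in the gas phase. Enthalpy shows a barrier that comes to 23.0 kcal/mol in enthalpy above the complex of the two partners at ωB97M-V/def2-TZVP//B3LYP-D3(BJ)/def2-SVP in the gas phase. Free energy shows a barrier that comes to 27.0 kcal/mol in free energy (harmonic, 1 atm) above the complex of the two partners at ωB97M-V/def2-TZVP//B3LYP-D3(BJ)/def2-SVP in the gas phase. The other low-mode treatment shows a barrier that comes to 25.7 kcal/mol in free energy (low modes after Grimme, 1 atm) above the complex of the two partners at ωB97M-V/def2-TZVP//B3LYP-D3(BJ)/def2-SVP in the gas phase.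

Last comes the place where the step leads. The path has a reaction energy that comes to -67.4 kcal/mol in electronic energy between the minima at the two ends of the path at ωB97M-V/def2-TZVP//B3LYP-D3(BJ)/def2-SVP in the gas phase. It also has a reaction energy that comes to -64.6 kcal/mol in electronic energy between the minima at the two ends of the path at B3LYP-D3(BJ)/def2-SVP in the gas phase. The two sides show a reaction energy that comes to -73.2 kcal/mol in electronic energy between the separate, relaxed molecules of the two sides at ωB97M-V/def2-TZVP//B3LYP-D3(BJ)/def2-SVP in the gas phase. The blind forecast of -62.0 kcal/mol for the reaction energy in electronic energy between the separate, relaxed molecules of the two sides at ωB97M-V/def2-TZVP//B3LYP-D3(BJ)/def2-SVP in the gas phase came out 11.2 kcal/mol too high.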